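Here is the step as drawn: `c1(ccc(cc1)-n1c(C)ncc1)-c1nnc([c:1]c1)OC[CH:9]=[CH2:3]>>c1(ccc(-n2c(ncc2)C)cc1)-c1nnc2[c:1](c1)[CH2:3][CH:9]CO2`. What sits on or next to the reacting atoms? C1 is the radical carbon of the ring with two neighbouring nitrogens. Its ring neighbour bears the oxygen of the allyl ether, and that oxygen is joined through a methylene to C9. C9 is double-bonded to the terminal carbon C3. Which bonds change? C3-C1 forms, and C3-C9 turns into a single bond. You can see that the product carries its radical on C9. The step is an attack of an aryl radical on an allyl group that closes a six-membered ring.

What should you look for, going by the structures alone? The forecaster thought a radical on this ring would be very reactive, and it expected an early transition state. The short tether should add a penalty. Turning the chain toward C1 should cost energy as well. The barrier should then be the addition's own cost plus these two charges. An early transition state should keep the forming bond stretched, with the tether tightening it slightly.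

So what does the transition state look like? The computed structure shows C3-C1 at 2.29 Å at the saddle point. The forecast of 2.30 Å for C3-C1 came out 0.01 Å too long. And what of C3-C9? The three structures show C3-C9 of length 1.32 Å at the reactant end of the path, C3-C9 at 1.35 Å in the transition structure and C3-C9 at 1.48 Å in the path's last minimum.

Now, how high is the climb? Gas-phase electronic energy is meant, counted from the reactant-side minimum. The neural network potential OrbMol v2 supplied the structures and energies. The step comes out with a 6.4 kcal/mol barrier. The blind guess of 8.0 kcal/mol for the barrier was 1.6 kcal/mol too high. Where does the step finish? The computation shows a reaction energy of -37.4 kcal/mol, between the path's two minima. The barrier belongs to one initial conformer. The potential aims to copy ωB97M-V/def2-TZVPD.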